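At the transition state of this step, which forming bond is the shorter one? I write the reaction down: `[C@H]1(c2cc(Cc3ccc(OC[C:6]#[CH:8])cc3)c(s2)Cl)[C@@H]([C@@H](O)[C@H](O)[C@H](O1)CO)O.c1cc(ccc1OC)[N:3]=[N+:2]=[N-:9]>>c1(c(Cc2ccc(cc2)OC[c:6]2[cH:8][n:3](-c3ccc(cc3)OC)[n:2][n:9]2)cc([C@H]2[C@@H]([C@@H](O)[C@H](O)[C@H](O2)CO)O)s1)Cl`. Read left to right, the step is a cycloaddition of an azide to a terminal alkyne that gives the 1,4-triazole.

Now I read the labels. C6 and C8 are the alkyne carbons of the substrate. C8 carries the hydrogen. C6 carries a methylene group, and that group links through oxygen to an aryl ring. Beyond that ring stand a chlorinated thiophene and a sugar ring. None of their atoms is bonded to C6 or C8. In the anisyl azide, N3 carries the anisyl ring, N2 is the central nitrogen and N9 is the terminal one. I commit to the bonds. C8 must bond to N3. C6 must bond to N9. The product holds a new ring, with the anisyl group on N3 and the methylene group on C6. C8-C6 is drawn triple in the reactant. N3-N2 and N2-N9 are drawn double in the azide. A neural network potential named OrbMol v2 supplied both energies and geometries. The potential approximates ωB97M-V/def2-TZVPD. Geometries and energies both include a correction from a small network trained on similar steps at the potential's target DFT level.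

I go to the saddle point and compare the new contacts. C6-N9 at the saddle point, 2.19 Å, is longer than C8-N3, 2.07 Å. That answers me on distance. How far has each bond changed there? One note before I go on: GFN2-xTB provided the Wiberg bond orders and the charges. The new contacts show C8-N3 with a bond order of 0.29 in the transition structure and C6-N9 with a bond order of 0.27. What about the alkyne? I find C8-C6 with a bond order of 2.56. And the azide? I find N3-N2 with a bond order of 1.42 and N2-N9 with a bond order of 2.11.

What are the new distances on the other side of the step? I read a C8-N3 distance of 1.35 Å in the path's last minimum and a C6-N9 distance of 1.36 Å at the product end.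

Now the energy. How high does the barrier lie? For the rest, the zero is the isolated molecules, in gas-phase electronic energy. The step has a barrier that comes to 10.1 kcal/mol. Where does it finish? The computation shows a -80.8 kcal/mol reaction energy between the isolated, relaxed molecules of the two sides. The barrier rests on a single starting conformer.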